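Begin with me at the reactant end of the path, where every bond still stands as drawn. What do you have in front of you? Two molecules, the alcohol `CO` and the imine `C/N=C/c1cccc(C#N)c1`, and here is the whole reaction with its labels: `[CH3:6][OH:4].C/[N:2]=[CH:7]/c1cccc(C#N)c1>>[CH2:6]=[O:4].C[NH:2][CH2:7]c1cccc(C#N)c1`. The step drawn here, read from left to right, is an uncatalysed transfer of two hydrogens from an alcohol to an imine.

Now read the labels with me. In the alcohol, C6 carries O4 and H6, and O4 carries H4. In the imine, N2 is double-bonded to C7, N2 bears a methyl group, and C7 bears a benzene ring with a cyano group on it. Compare the two sides. H6 is bound to C6 on the left and to C7 on the right. H4 is bound to O4 on the left and to N2 on the right. So two bonds form, H6-C7 and H4-N2, and two break, H6-C6 and O4-H4. C6-O4 rises to a double bond, and C7-N2 drops to a single bond. Three things are open for you: how high the climb is, where the transition state lies, and in what sequence the four bonds change.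

Two conventions come in here. Barriers are counted from the complex of the two partners; unless something else is named they are given in electronic energy, in the gas phase, at B3LYP-D3(BJ)/def2-SVP. The bond orders are of Wiberg's kind, in the IAO basis and the charges are IAO charges.

Now take H6 and H4 and look at the four bonds H6-C7, H4-N2, H6-C6 and O4-H4. In the calculation, 2% into the stretch of the path in which the bonds change, the electronic energy at B3LYP-D3(BJ)/def2-SVP in the gas phase stands at 15.4 kcal/mol above the complex of the two partners; H6-C7 is 1.96 Å long (bond order 0.04), H4-N2 is 1.58 Å long (0.16), H6-C6 is 1.11 Å long (0.91), O4-H4 is 0.99 Å long (0.72).

Where does the transition state lie? The transition state comes at 48% of the stretch of the path in which the bonds change. How high is the climb to it? The calculation gives a 35.1 kcal/mol barrier in electronic energy above the complex of the two partners at B3LYP-D3(BJ)/def2-SVP in the gas phase. Beside it stands a 40.0 kcal/mol barrier in electronic energy above the complex of the two partners at ωB97M-V/def2-TZVP//B3LYP-D3(BJ)/def2-SVP in the gas phase. How far have the four bonds come by that point? The four forming and breaking bonds have made 56% of their change in bond order at the transition state, on average: by that measure (under 40% early, over 60% late) it is central; where it lies on the way, in per cent of the stretch, is another measure.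

Which stands further along at that saddle point, O4-H4 or H6-C6? At the transition state, H6-C6 is less advanced than O4-H4. And H4-N2 beside H6-C7? At the transition state, H6-C7 is less advanced than H4-N2.

Take O4-H4 and H6-C6, the two bonds that break: where does each reach the midpoint of its change? O4-H4 is half changed at 35% of the stretch of the path in which the bonds change, and H6-C6 is half changed at 53% of that stretch.

Do the bonds change together or one after the other? Along the path H6-C6 lags behind O4-H4, along the path H6-C6 lags behind H4-N2 and along the path H6-C7 lags behind H4-N2. The path runs in one stage.

Now look at C7 and N2 once more, at the close of the stretch. On the computed path, 97% into the stretch of the path in which the bonds change, the electronic energy at B3LYP-D3(BJ)/def2-SVP in the gas phase stands at 17.7 kcal/mol above the complex of the two partners; H6-C7 is 1.13 Å long (bond order 0.84), H4-N2 is 1.02 Å long (0.86), H6-C6 is 1.92 Å long (0.07), O4-H4 is 1.81 Å long (0.05). At 97% of that stretch the path is not yet at its end: the energy there lies 10.0 kcal/mol above the minimum at the product end of the path. The calculation closes with a reaction energy of 7.7 kcal/mol in electronic energy between the minima at the two ends of the path at B3LYP-D3(BJ)/def2-SVP in the gas phase.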